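Look at `[CH2:2]=[CH:8][CH2:9][O:6][c:3]1cc[cH:1][cH:7][c:5]1C(N)=O` with me and see what sits around the reacting atoms. The benzene carbon C3 carries the ether oxygen O6, and O6 holds an allyl chain that runs C9, C8, C2, with the double bond between C8 and C2. The ring carbon next to C3 is C5, and C5 bears the carboxamide group. On the other side of C5 come C7 and then C1, both ring carbons with a hydrogen.

What has to happen to reach `[CH2:9]=[CH:8][CH2:2][C@:5]1(C(N)=O)[CH:7]=[CH:1]C=C[C:3]1=[O:6]`? C5-C2 forms and O6-C9 breaks. C3-O6 rises to a double bond, a ketone carbonyl, and C9-C8 rises to a double bond, while C8-C2 drops to a single bond. C5 ends with four single bonds: to the amide carbon, to the allyl chain, to C3 and to C7.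

What shape does the saddle point take? Six of the labelled atoms, C5, C3, O6, C9, C8 and C2, form a ring there, a chair, and the changing bond C1-C7 lies outside that ring.

How high is the climb, and how does the number depend on the level that evaluates it? Before any energy you need the convention: the level is B3LYP-D3(BJ)/def2-SVP in the gas phase and the energies are given in electronic energy, unless something else is named; a barrier is counted from the reactant at its lowest located minimum. The saddle point and the minima on both sides were optimised at that level, and the other levels are single points on those structures.

Take the shifts one level at a time. For the second level, in electronic energy in the gas phase, the change from B3LYP-D3(BJ)/def2-SVP to B3LYP/6-31G(d)//B3LYP-D3(BJ)/def2-SVP raises the barrier, counted from the reactant at its lowest located minimum, by 5.2 kcal/mol. Next comes the third level: in electronic energy in the gas phase, the change from B3LYP-D3(BJ)/def2-SVP to M06-2X/6-31G(d)//B3LYP-D3(BJ)/def2-SVP raises the barrier, counted from the reactant at its lowest located minimum, by 8.1 kcal/mol.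

Now you can set the barriers themselves side by side, in the same order: keeping the structures of the saddle point and of the minima on both sides as B3LYP-D3(BJ)/def2-SVP gave them, the barrier in electronic energy above the reactant at its lowest located minimum in the gas phase is 27.9 kcal/mol at B3LYP-D3(BJ)/def2-SVP, 33.1 kcal/mol at B3LYP/6-31G(d) and 36.0 kcal/mol at M06-2X/6-31G(d).

And what does the step cost or return overall? The geometry's own level yields a reaction energy in electronic energy between the separate, relaxed molecules of the two sides at B3LYP-D3(BJ)/def2-SVP in the gas phase that comes to 10.7 kcal/mol. The second level has a reaction energy in electronic energy between the separate, relaxed molecules of the two sides at B3LYP/6-31G(d)//B3LYP-D3(BJ)/def2-SVP in the gas phase that comes to 14.1 kcal/mol. For the third level the calculation finds a reaction energy in electronic energy between the separate, relaxed molecules of the two sides at M06-2X/6-31G(d)//B3LYP-D3(BJ)/def2-SVP in the gas phase that comes to 11.9 kcal/mol.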